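Which of the two new bonds is the shorter one at the saddle point?

I begin with the drawn step: `c1ccc2c(c1)[C@H](C[C@H]2N(CC#C)C[C:2]#[CH:3])OC(c1ccccc1)=O.c1c(OC)ccc([N:5]=[N+:8]=[N-:9])c1>>c1(ccccc1)C(O[C@H]1C[C@H](c2c1cccc2)N(CC#C)C[c:2]1[cH:3][n:5]([n:8][n:9]1)-c1ccc(cc1)OC)=O`. Read left to right, the step is a cycloaddition of an azide to a terminal alkyne that gives the 1,4-triazole.

I read the substrate first. Its amine nitrogen carries two identical arms, each a methylene with a terminal triple bond. The third group on that nitrogen is a fused ring system that bears the ester group. One arm reacts, and the other is drawn unchanged. C2 and C3 are the triple-bonded carbons of the reacting arm. C2 bears the methylene. C3 bears a hydrogen.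

Now the anisyl azide. N5 bears the anisyl ring. N8 is the middle nitrogen, with the formal plus charge. N9 is the terminal nitrogen, with the formal minus charge, and it bears no group.

I pair the ends. C3-N5 forms. C2-N9 forms. The product holds a five-membered ring. So the carbon with the hydrogen meets the nitrogen with the ring, and the carbon with the methylene meets the bare nitrogen.

Three things are open. How close do these atoms stand at the saddle point? How much bond order sits in the new and the old bonds there? Which partner gives up charge? A neural network potential named OrbMol v2 produced the structures and energies. The potential aims to copy ωB97M-V/def2-TZVPD. Geometries and energies both include a correction from a small network taught on like steps at the potential's target DFT level.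

I go to the saddle point and commit to the comparison: C2-N9 at the saddle point, 2.10 Å, is shorter than C3-N5, 2.14 Å. For scale, I put beside them C3-N5 at 1.35 Å at the end of the path and C2-N9 at 1.36 Å in the path's last minimum.

Lengths give me distance alone. I want bonding too. One convention here: charges and Wiberg bond orders are from GFN2-xTB. The new bonds carry a C3-N5 bond order of 0.26 at the saddle and a C2-N9 bond order of 0.30. The triple bond of the arm shows a C3-C2 bond order of 2.56. The azide chain shows an N5-N8 bond order of 1.42 and an N8-N9 bond order of 2.08.

Which partner gives electrons? I check the charges: the substrate has given up electron density at the transition state, and the anisyl azide has taken up electron density at the saddle point.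

Now the energy. I fix the terms: barriers count from the separate molecules, as gas-phase electronic energy. How high is the climb? The calculation returns a 16.6 kcal/mol barrier. And the product side? Here I find a -78.0 kcal/mol reaction energy, between the isolated, relaxed molecules of both sides. The barrier comes from one starting conformer.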